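`COC(=O)C[C:9]#[N+:6][S-:8].C[CH:4]=[CH2:2]>>COC(=O)C[C:9]1=[N:6][S:8][C@H:4](C)[CH2:2]1`

`COC(=O)C[C:9]#[N+:6][S-:8].N#CC[CH:4]=[CH2:2]>>COC(=O)C[C:9]1=[N:6][S:8][C@@H:4](CC#N)[CH2:2]1`

Each of the two reactions drawn here, read from left to right, is a 1,3-dipolar cycloaddition of a nitrile sulfide to an alkene.

The methyl member and the cyanomethyl member have the same nitrile sulfide, `COC(=O)C[C:9]#[N+:6][S-:8]`. Its chain runs from C9 through N6 to S8, with a formal positive charge on N6 and a formal negative charge on S8, and a methylene group links C9 to a methyl ester group. Each alkene partner also has the same reacting unit, a double bond C2-C4 in which C2 is a terminal methylene carbon. In both reactions two bonds form, C9-C2 and S8-C4, joining the two ends of the dipole to the two ends of the alkene. C2-C4 drops to a single bond, and C9-N6, drawn triple in the dipole, is drawn double in the product. No bond is drawn as breaking. The one group that changes stands on C4, an atom that gains a bond: a methyl group in the methyl member, `[CH2:2]=[CH:4]C`, and a cyanomethyl group, a methylene carrying a cyano group, in the cyanomethyl member, `[CH2:2]=[CH:4]CC#N`. Each product, `COC(=O)C[C:9]1=[N:6][S:8][C@H:4](C)[CH2:2]1` and `COC(=O)C[C:9]1=[N:6][S:8][C@@H:4](CC#N)[CH2:2]1`, is a neutral five-membered ring of C9, N6, S8, C4 and C2, with the ester side chain on C9 and the varied group on the stereocentre C4.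

Both members' barriers are counted from the separated molecules; at 1.0 kcal/mol or less a gap counts as too close to call; one set of geometries, from B3LYP-D3(BJ)/def2-SVP, serves both levels; the barriers are told in electronic energy, in the gas phase.

At M06-2X/def2-TZVP one finds a barrier of 10.3 kcal/mol for the methyl member and of 5.8 kcal/mol for the cyanomethyl member; the cyanomethyl member's is the lower by 4.5 kcal/mol.

The barriers at ωB97M-V/def2-TZVP are 9.2 kcal/mol for the methyl member and 4.5 kcal/mol for the cyanomethyl member, a gap of 4.7 kcal/mol with the cyanomethyl member as the lower.

The change from M06-2X/def2-TZVP to ωB97M-V/def2-TZVP moves the methyl member's barrier by -1.1 kcal/mol and the cyanomethyl member's by -1.3 kcal/mol: the gap (the cyanomethyl member's barrier less the methyl member's) goes from -4.5 kcal/mol to -4.7 kcal/mol and so moves by 0.2 kcal/mol.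

For the 1,039 pairs counted in this class, which 586 reactions make up, the sizes of the moves have these medians: 1.3 kcal/mol for a barrier, 0.3 kcal/mol for a gap; for eight of ten gaps the move is 0.5 kcal/mol or less; 696 of the pairs have a gap that is called at M06-2X/def2-TZVP: at ωB97M-V/def2-TZVP the order is kept in 641 of these, turned round in none and too close to call in 55; this pair is one of those counted.

Where a further pair of the class comes in, the gap at ωB97M-V/def2-TZVP is estimated as the gap at M06-2X/def2-TZVP, plus or minus 0.5 kcal/mol in eight cases of ten; a single barrier is another matter: its median move, 1.3 kcal/mol, is at least twice the gap's, 0.3 kcal/mol; these numbers are on the change of level alone, not on how true either level is.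

This pair's gap moves by 0.2 kcal/mol, within the 0.5 kcal/mol that eight of ten keep; and the order stands: the lower barrier is the cyanomethyl member's at M06-2X/def2-TZVP and at ωB97M-V/def2-TZVP.

How often such an estimate holds was counted on some computed cases of the class; for further cases it may hold less often.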